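Take the reactant as drawn, `C[Si](C)(C)O[C:1]1=[CH:8][CH:5]=[CH:3][C@@H:7]1[SiH3:2]`. You see a five-membered ring of carbons. C7 is its one saturated carbon, and it bears a hydrogen and the silyl group, whose silicon is Si2. The two ring neighbours of C7 differ: C1 carries the trimethylsiloxy group, and C3 carries a hydrogen. C1 is double bonded to C8, and C3 is double bonded to C5.

Where can the silyl group go? It can go to either neighbour, and Si2-C7 breaks in both cases. Path 1 is `C[Si](C)(C)O[C:1]1=[CH:8][CH:5]=[CH:3][C@@H:7]1[SiH3:2]>>C[Si](C)(C)O[C:1]1=[CH:7][C@@H:3]([SiH3:2])[CH:5]=[CH:8]1`. There Si2-C3 forms, C7-C1 and C5-C8 rise to double bonds, and C3-C5 and C8-C1 drop to single bonds. C1 keeps its oxygen and a double bond, now to C7. Path 2 is `C[Si](C)(C)O[C:1]1=[CH:8][CH:5]=[CH:3][C@@H:7]1[SiH3:2]>>C[Si](C)(C)O[C@@:1]1([SiH3:2])[CH:8]=[CH:5][CH:3]=[CH:7]1`. There Si2-C1 forms, C7-C3 and C8-C5 rise to double bonds, and C1-C8 and C5-C3 drop to single bonds. C1 ends up saturated, with the silyl and trimethylsiloxy groups on the same carbon.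

What would you expect from these structures alone? The forecaster reasoned that the silyl group would be squeezed against the trimethylsiloxy group on its way to C1, and it expected a free approach to C3. Path 1 should keep the oxygen on a doubly bonded carbon, and that oxygen should keep the conjugation of its lone pair with the diene. The forecaster mistakenly thought that silicon arriving at C1 would meet pi density pulled toward oxygen; that oxygen is in fact a pi donor and pushes pi density into the diene. Path 2 should also end in a saturated C1 bearing both silicon and oxygen, and the forecaster argued that this less stable product would drag its barrier upward. The forecaster judged that the squeeze at C1 would be the main penalty. The forecaster expected that path 1 would have the lower barrier, and it guessed a definite size for the gap.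

You need energies now: the level is ωB97M-V/def2-TZVP//B3LYP-D3(BJ)/def2-SVP in the gas phase and the energies are given in electronic energy, unless something else is named; a barrier is counted from the reactant at its lowest located minimum. On the ordering of the two paths, the blind forecast that path 1 would have the lower barrier holds: the barrier in electronic energy above the reactant at its lowest located minimum at ωB97M-V/def2-TZVP//B3LYP-D3(BJ)/def2-SVP in the gas phase on path 2, 18.3 kcal/mol, is higher than that on path 1, 14.5 kcal/mol. The blind forecast of 3.0 kcal/mol for the gap by which path 1 would lie below the other, both barriers taken in electronic energy above the reactant at its lowest located minimum at ωB97M-V/def2-TZVP//B3LYP-D3(BJ)/def2-SVP in the gas phase, came out 0.8 kcal/mol too small, which counts as a hit.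

How wide is the separation in the calculation? The barrier in electronic energy above the reactant at its lowest located minimum at ωB97M-V/def2-TZVP//B3LYP-D3(BJ)/def2-SVP in the gas phase of path 2 lies 3.8 kcal/mol above that of path 1. Path 1 is favoured over path 2, of the paths computed.

You need one more convention for the saddle points: the charges are IAO charges and the bond orders are of Wiberg's kind, in the IAO basis, at B3LYP-D3(BJ)/def2-SVP. Where along the way do they sit? The transition state is central in both paths. Now look at the two silicon contacts at each saddle point, beginning with the shift to C3, where Si2-C3 at the transition state of path 1, 2.12 Å, and Si2-C7, 2.14 Å, are about the same. In the shift to C1, Si2-C1 at the transition state of path 2, 2.14 Å, is shorter than Si2-C7, 2.23 Å. Across the two paths, Si2-C7 at the transition state of path 1, 2.14 Å, is shorter than that bond at the transition state of path 2, 2.23 Å.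

Charges come next: the charge on Si2 at the transition state of path 1, 0.68 e, and that at the transition state of path 2, 0.68 e, are about the same. At the carbon that silicon leaves, the charge on C7 at the transition state of path 2, -0.24 e, is more positive than that at the transition state of path 1, -0.29 e.

And where does each shift end? The reaction energy in electronic energy between the separate, relaxed molecules of the two sides at ωB97M-V/def2-TZVP//B3LYP-D3(BJ)/def2-SVP in the gas phase on path 1, 0.0 kcal/mol, is lower than that on path 2, 9.8 kcal/mol. The geometry calculation has its own pair of barriers: the barrier in electronic energy above the reactant at its lowest located minimum at B3LYP-D3(BJ)/def2-SVP in the gas phase on path 1, 16.2 kcal/mol, is lower than that on path 2, 19.9 kcal/mol.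

Does the Si2-C7 distance at the transition state go along with the barrier?

In this pair the lower barrier in electronic energy above the reactant at its lowest located minimum at ωB97M-V/def2-TZVP//B3LYP-D3(BJ)/def2-SVP in the gas phase goes with the shorter Si2-C7 distance at the transition state.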